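Two aldehydes meet the same furan in this case, and the drawn structures already show where the one change lies. The furan is `CO[c:9]1[cH:5][cH:8][cH:7]o1`, with a methoxy group on C9 and only hydrogen on C7, the other carbon that will take up a new bond. The aldehydes are `CC(=O)OC[CH:1]=[O:6]` and `[O:6]=[CH:1]C(F)F`. Each has a carbonyl made of C1 and O6, and they differ only in the group on C1: acetoxymethyl in one, difluoromethyl in the other. The varied group thus stands directly on a reacting atom. In the acetoxymethyl group a methylene carbon lies between C1 and the ester oxygen, while in the difluoromethyl group both fluorines sit on the carbon bonded to C1.

The reaction as drawn for the first of these is `CO[c:9]1o[cH:7][cH:8][cH:5]1.CC(=O)OC[CH:1]=[O:6]>>CO[C@@:9]12O[C@@H:7]([CH:8]=[CH:5]1)[C@@H:1](COC(C)=O)[O:6]2`. Two bonds form, C7-C1 and C9-O6. C1-O6 drops to a single bond. Within the furan, C8-C5 rises to a double bond, while C7-C8 and C5-C9 each drop to a single bond.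

The forecaster reasoned that C1 would act as an electrophile towards C7. It reasoned that the barrier would fall as the group on C1 pulled more electron density from that carbon. The forecaster expected the two fluorines to make the carbonyl strongly electrophilic. It judged the acetoxymethyl group a weaker acceptor, with the pull of its ester oxygen attenuated by the intervening carbon. The forecaster concluded that the difluoromethyl member would have the lower barrier, with the gap set mainly by the electrophilicity of C1. It also guessed a figure for that gap.

The setting, unless another is named: electronic energy, ωB97M-V/def2-TZVP//B3LYP-D3(BJ)/def2-SVP, the gas phase, with a barrier measured from the separated molecules. The blind forecast that the difluoromethyl member would have the lower barrier holds: the barrier in electronic energy above the separated molecules at ωB97M-V/def2-TZVP//B3LYP-D3(BJ)/def2-SVP in the gas phase for the acetoxymethyl member, 12.0 kcal/mol, is higher than that for the difluoromethyl member, 7.0 kcal/mol. On the size of the difference, the blind forecast of 4.0 kcal/mol for the gap by which the difluoromethyl member would lie below the other, both barriers taken in electronic energy above the separated molecules at ωB97M-V/def2-TZVP//B3LYP-D3(BJ)/def2-SVP in the gas phase, came out 1.0 kcal/mol too small, which counts as a hit. The barrier in electronic energy above the separated molecules at ωB97M-V/def2-TZVP//B3LYP-D3(BJ)/def2-SVP in the gas phase of the acetoxymethyl member lies 5.0 kcal/mol above that of the difluoromethyl member.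

The transition states come next. By bond order is meant the Wiberg bond order in the IAO basis, by charge the IAO charge, at B3LYP-D3(BJ)/def2-SVP. The varied group stands on C1. The bond to ask about is C7-C1, set beside C9-O6. C7-C1 is further along than C9-O6 at the transition state of the difluoromethyl member, and at the transition state of the acetoxymethyl member, C9-O6 is less advanced than C7-C1. The two members are about the same in the share of its change in bond order that C7-C1 has made, the share of its change in bond order that C9-O6 has made, the charge on C7, the charge on C9 and the charge on O6, all at the transition state. The transition state is central in both members. For C1, the atom that carries the varied group, the charge on C1 at the transition state of the difluoromethyl member, 0.11 e, is more negative than that at the transition state of the acetoxymethyl member, 0.14 e.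

The step ends in `CO[C@]12C=C[C@H](O1)[C@@H](COC(C)=O)O2` for the acetoxymethyl member and in `CO[C@@]12C=C[C@@H](O1)[C@H](C(F)F)O2` for the difluoromethyl member. Between these products and the starting molecules, the reaction energy in electronic energy between the separate, relaxed molecules of the two sides at ωB97M-V/def2-TZVP//B3LYP-D3(BJ)/def2-SVP in the gas phase for the difluoromethyl member, -12.2 kcal/mol, is lower than that for the acetoxymethyl member, -8.5 kcal/mol. In the calculation, the barrier in electronic energy above the separated molecules at B3LYP-D3(BJ)/def2-SVP in the gas phase for the acetoxymethyl member, 8.8 kcal/mol, is higher than that for the difluoromethyl member, 4.1 kcal/mol.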